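The two reactions are `C/[C:4](N)=[C:1](/N)[CH2:6][CH:5]=O>>C[C@:4](N)([CH:5]=O)[C:1](N)=[CH2:6]` and `C/[C:4](O)=[C:1](/N)[CH2:6][CH:5]=O>>C[C@:4](O)([CH:5]=O)[C:1](N)=[CH2:6]`. In each reactant, C4 and C1 are joined by a double bond, C1 bears an amino group and the methylene carbon C6, and C6 bears the formyl carbon C5. C4 bears a methyl group and the one group that varies: an amino group in the amino member `C/[C:4](N)=[C:1](/N)[CH2:6][CH:5]=O`, a hydroxy group in the hydroxy member `C/[C:4](O)=[C:1](/N)[CH2:6][CH:5]=O`. The varied group sits directly on an atom that gains a bond. Set beside the reactant, the product shows four changes: C4-C5 forms, C6-C5 breaks, C6-C1 rises to a double bond and C1-C4 drops to a single bond. The formyl group stands on C6 in the reactant and on C4 in the product, and C4 carries four substituents there. At the saddle point the reacting atoms form a ring of four atoms.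

From the structures alone, the forecaster pictured the formyl carbon bridging the two outer carbons of a three-carbon frame. The forecaster reasoned that the carbonyl group would draw electron density from that frame, so that positive character should build up on the frame's termini. The varied group was thought to sit at one such terminus. The forecaster argued that a nitrogen lone pair should support such a carbon better than an oxygen lone pair. The forecaster thought that the same donation would also stabilise the reactant, but it reasoned that the demand should be greater at the transition state. The amino member was therefore expected to have the lower barrier.

For the energies, what follows is electronic energy at B3LYP-D3/TZVP in the gas phase wherever nothing else is named, with each barrier counted from the reactant as the data set optimised it on its own. The energies are the RGD1 data set's own, at B3LYP-D3/TZVP; the set assigned each saddle point to its reaction with a trained classifier and reports no path followed from any of them at a DFT level; bond orders and charges are ours, at B3LYP-D3(BJ)/def2-SVP on the data set's geometries. On the two barriers: the blind forecast that the amino member would have the lower barrier does not hold: the barrier in electronic energy at B3LYP-D3/TZVP in the gas phase (above the reactant as the data set optimised it on its own) for the amino member, 45.0 kcal/mol, and that for the hydroxy member, 44.3 kcal/mol, are about the same. The calculation gives the difference directly: the barrier in electronic energy at B3LYP-D3/TZVP in the gas phase (above the reactant as the data set optimised it on its own) of the hydroxy member and that of the amino member lie 0.7 kcal/mol apart, which counts as about the same.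

The varied group stands on C4. The bond to ask about next is C4-C5, then its counterpart C6-C5. For what follows, by bond order is meant the Wiberg bond order in the IAO basis, at B3LYP-D3(BJ)/def2-SVP on the data set's geometries. In the calculation, at the transition state of the amino member, C4-C5 is further along than C6-C5, and C4-C5 at the transition state of the amino member, 1.82 Å, and C6-C5, 1.81 Å, are about the same. Likewise, C4-C5 is further along than C6-C5 at the transition state of the hydroxy member, and C4-C5 at the transition state of the hydroxy member, 1.82 Å, and C6-C5, 1.83 Å, are about the same. Side by side, the two members are about the same in the C4-C5 distance, the C6-C5 distance, the share of its change in bond order that C4-C5 has made and the share of its change in bond order that C6-C5 has made, all at the transition state. On the position of the saddle point between the two sides, the calculation finds that the transition state is central in both members. What remains is the product side, and here the calculation finds that the reaction energy in electronic energy at B3LYP-D3/TZVP in the gas phase (between the molecules of the two sides, each as the data set optimised it on its own) for the amino member, 2.9 kcal/mol, is higher than that for the hydroxy member, -0.7 kcal/mol.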